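How high is the barrier of this step, `c12c(n(c(=S)o2)C[c:7]2[cH:11]c[c:6](F)[c:3]([O:10][C:8]([CH:1]=[CH2:12])(C)C)[cH:2]2)cc(C)cc1>>c12cc(C)ccc1oc(n2C[C:7]1[C@@H:2]([CH2:12][CH:1]=[C:8](C)C)[C:3](=[O:10])[C:6](=C[CH:11]=1)F)=S`, and how long are C12-C2 and C8-O10 at its transition state?

The first thought of a forecaster who saw only these structures was that the ring would give up its benzene character in the product, and the forecaster reasoned that this loss would make the barrier high.

Let us read the drawing together before going on. In the reactant, O10 joins ring atom C3 to C8. C8 bears two methyl groups and also C1, and C1 and C12 make up the vinyl group. C8-O10 breaks and C12-C2 forms. In the product, C2 carries the new chain, O10 is a carbonyl oxygen on C3, C12-C1 has become a single bond, and C1 and C8 share a double bond. The step is a Claisen rearrangement of an allyl aryl ether.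

Now back to the forecaster, who had more to weigh than the ring. The forecaster reasoned that the tertiary allylic carbon C8 could carry substantial positive charge. The forecaster concluded that the breaking carbon-oxygen bond would be weakened. The transition state should then be more dissociative than with no methyl groups on that carbon. The forecaster expected the more substituted new double bond to help as well. The forecaster judged that these effects would bring the barrier down, though the methyl groups should give some of that back. In the forecaster's view the fluorine on C6 would have a small net effect. The forecaster expected only a slight effect from the substituent on C7. The forecaster inferred that bond breaking should run ahead of bond making. The carbon-oxygen bond should therefore be strongly stretched, and the forming bond should remain the longer of the two.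

Now let us turn to the calculation. The measure is gas-phase electronic energy, from the minimum on the reactant side. Both energies and geometries were obtained with OrbMol v2, which is a neural network potential.

You asked about the height of the step, and the calculation returns a 33.3 kcal/mol barrier. The blind guess of 31.0 kcal/mol for the barrier ended up 2.3 kcal/mol too low. The two sides of the step are set apart by a reaction energy of 10.1 kcal/mol from start to end of the path. The path was traced from a single starting conformer.

Before the two lengths, it helps to look at the bonds around them. The bond orders are Wiberg's, by GFN2-xTB. Within the ring, the saddle point carries a bond order of 1.19 for C3-C2 at the saddle, a bond order of 1.25 for C2-C7 and a bond order of 1.14 for C3-C6. Toward the carbonyl oxygen and the far side of the ring, the picture has a bond order of 1.48 for O10-C3 and a bond order of 1.55 for C7-C11. The allyl part of the saddle point shows a bond order of 1.42 for C1-C8 and a bond order of 1.48 for C12-C1.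

Now for your second question, taking the breaking bond to begin with. The reactant has a C8-O10 separation of 1.46 Å at the path's start. At the saddle point the computation shows a bond order of 0.23 for C8-O10 in the transition state and C8-O10 measuring 2.18 Å at the saddle. The guess of 2.35 Å for C8-O10 came out 0.17 Å too long.

The forming bond comes next. The product has C12-C2 of length 1.58 Å at the path's product end. The transition state shows a bond order of 0.33 for C12-C2 at the saddle point and C12-C2 measuring 2.19 Å at the saddle point. The forecast of 2.45 Å for C12-C2 came out 0.26 Å too long. The potential was trained to match ωB97M-V/def2-TZVPD. The energy of the saddle point was lowered by three tenths of a kcal/mol, to match DFT on steps of this kind.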